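`C[Si](C)(C)C[C@H:7](C)[C:1](=O)[N:8]=[N+:5]=[N-:3]`

Look at the reacting end of this molecule and take stock of what sits there: a carbonyl carbon, C1, with an azide chain on one side and a branched carbon, C7, on the other. You have this reaction in front of you: `C[Si](C)(C)C[C@H:7](C)[C:1](=O)[N:8]=[N+:5]=[N-:3]>>C[Si](C)(C)C[C@H:7](C)[N:8]=[C:1]=O.[N:5]#[N:3]`. As drawn, from left to right, this step is a Curtius rearrangement.

What does C7 carry? Four groups: a hydrogen, a methyl group, a trimethylsilylmethyl group and C1. So C7 is a stereocentre, and a methylene carbon stands between it and the silicon. And C1? It bears the carbonyl oxygen, C7 and N8. From N8 the chain runs on through N5 to N3. N8 and N5 are joined by a double bond, N5 and N3 likewise, with a formal positive charge on N5 and a formal negative charge on N3.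

Which bonds must change? Two bonds break: C7-C1 and N8-N5. One bond forms: C7-N8. Two others change their order: C1-N8 rises to a double bond, and N5-N3 becomes a triple bond. N5 and N3 leave as dinitrogen, a neutral molecule of its own. What is new in the other product? C7 now bears N8 in the position that C1 holds in the reactant, and C1 stands between N8 and the carbonyl oxygen, in an isocyanate group. C7 keeps its hydrogen, its methyl group and its trimethylsilylmethyl group.

The geometries come from B3LYP-D3(BJ)/def2-SVP; the barriers, electronic energies in the gas phase, count from the reactant at its lowest located minimum. The barrier of this step: 33.9 kcal/mol at B3LYP/def2-SVP; 35.5 kcal/mol at B3LYP-D3(BJ)/def2-SVP; the move, +1.6 kcal/mol. That move has a median of +0.3 kcal/mol in its class (203 steps computed alike) and runs from -0.2 kcal/mol to +0.6 kcal/mol in eight of ten: this step lies over the upper end of that span. A small median move, +0.3 kcal/mol: on a next step of this class computed alike allow for 0.5 kcal/mol around the barrier at B3LYP/def2-SVP with the median added: so near the sum came to the barrier at B3LYP-D3(BJ)/def2-SVP in eight of ten or more of these steps. For this step the sum is 34.2 kcal/mol and the barrier at B3LYP-D3(BJ)/def2-SVP 35.5 kcal/mol: 1.3 kcal/mol apart, outside the allowance. With the geometries unchanged, a better level, ωB97M-V/def2-TZVP, gives this step a barrier of 27.4 kcal/mol.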